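`COc1ccc([CH:2]=[N+:7]=[N-:4])cc1.Cl[C:9]#[CH:6]`

Bonds to make and break, at C2, N7, N4, C9 and C6: `COc1ccc([CH:2]=[N+:7]=[N-:4])cc1.Cl[C:9]#[CH:6]>>COc1ccc([C@@H:2]2[N:7]=[N:4][C:9](Cl)=[CH:6]2)cc1`. The step drawn here, read from left to right, is a 1,3-dipolar cycloaddition of a diazo compound to an alkyne. The left side holds two molecules. The diazo compound is `COc1ccc([CH:2]=[N+:7]=[N-:4])cc1`: its carbon C2 carries a hydrogen and a para-methoxyphenyl ring, and the chain C2, N7, N4 is drawn with a positive charge on N7 and a negative charge on N4. Its partner is chloroacetylene, `[CH:6]#[C:9]Cl`, with C6 and C9 as the two ends of a triple bond, hydrogen on C6 and chlorine on C9. The right side holds one molecule, `COc1ccc([C@H:2]2[CH:6]=[C:9](Cl)[N:4]=[N:7]2)cc1`, drawn with no formal charge on any atom. Two bonds form: C2-C6 joins the diazo carbon to the hydrogen-bearing alkyne carbon, and N4-C9 joins the terminal nitrogen to the chlorine-bearing alkyne carbon. No pair of atoms bonded on the left stands unbonded on the right. C2-N7 drops to a single bond. C6-C9, triple on the left, is a double bond on the right. The new ring has five atoms: C2, N7, N4, C9 and C6. On the right C2 holds four different substituents, and the product is drawn as one enantiomer. The class is one in which two molecules become one; energies, geometries and harmonic frequencies alike come from B3LYP-D3(BJ)/def2-SVP, gas phase; the two reaction energies told here are taken between the separate, relaxed molecules of the two sides, as the product side's energy less the reactant side's; free energies are for ideal gases at 298.15 K, each species at 1 atm. This step has an electronic reaction energy of -54.5 kcal/mol; in free energy it stands at -39.0 kcal/mol: a correction of +15.5 kcal/mol. By itself the entropy term is +12.7 kcal/mol: of two molecules' translation and rotation only one molecule's is left in the product; zero-point energy and thermal enthalpy make up the other +2.8 kcal/mol of the correction. Over 22,021 computed steps of every class in which two molecules become one (up to 28 non-hydrogen atoms), +18.1 kcal/mol is the median correction, and from +16.1 kcal/mol to +19.7 kcal/mol lie four in five; without a class to go by, the estimate is the electronic reaction energy plus 18.1 kcal/mol, give or take 2.0 kcal/mol. That count is mostly of cycloadditions, though, and a whole class of any kind can lie outside its margin, often at about 15 kcal/mol. Narrowed to this class (479 counted steps) the median correction is +17.6 kcal/mol and four in five fall between +15.8 kcal/mol and +19.3 kcal/mol; this step's own correction lies under that range. To estimate the reaction energy in free energy of a further step of this class, add 17.6 kcal/mol to its electronic reaction energy and allow 1.8 kcal/mol (how far that range reaches from its median); both margins are on the correction between the two kinds of energy, neither on the level's own error. On this step the coarser rule gives -36.4 kcal/mol against -39.0 kcal/mol computed: 2.6 kcal/mol apart, outside the coarser rule's margin of 2.0 kcal/mol. The class's rule on this step: -54.5 kcal/mol plus 17.6 kcal/mol gives -36.9 kcal/mol, 2.1 kcal/mol from the computed -39.0 kcal/mol, outside the class's margin of 1.8 kcal/mol; the nearer estimate is the class's.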